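The bonds we have to deal with in `CC1CCC[C:3](=[O+:7][O-:9])CCC1>>CC1CCC[C:3]2(CCC1)[O:7][O:9]2` are C3-O9, a new bond that forms, and C3-O7, which drops to a single bond. Let us read the left side slowly. The reactant is an eight-membered carbocycle with one methyl group on it. C3 bears a chain of two oxygens: O7 is joined to C3 by the drawn double bond and carries the formal positive charge, and O9, bonded to O7, carries the formal negative charge. On the right side both formal charges are gone, and C3, O7 and O9 make up a ring of their own, with C3 still a member of the carbocycle. The step drawn here, read from left to right, is a closure of a carbonyl oxide to a dioxirane.

What does it cost to reach the saddle point of this closure? And when we say the barrier, which barrier do we mean? One saddle point can carry several numbers, all of them correct, depending on what we count. We fix the terms before we write anything on the board: unless something else is named, an energy here is an electronic energy at ωB97M-V/def2-TZVP on geometries from B3LYP-D3(BJ)/def2-SVP in the gas phase and a barrier is counted from the reactant at its lowest located minimum.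

With that agreed, the calculation places the saddle point of this step at a 26.9 kcal/mol barrier at ωB97M-V/def2-TZVP//B3LYP-D3(BJ)/def2-SVP in the gas phase, in electronic energy, above the reactant at its lowest located minimum. That is our starting number, and now we walk through the kinds of energy one at a time, leaving the structures alone. Where do we stand once the zero-point vibrations are counted? The climb comes out as a 26.2 kcal/mol barrier at ωB97M-V/def2-TZVP//B3LYP-D3(BJ)/def2-SVP in the gas phase, in electronic energy with zero-point energy, above the reactant at its lowest located minimum. Next on the board is the enthalpy, and there we write a 26.0 kcal/mol barrier at ωB97M-V/def2-TZVP//B3LYP-D3(BJ)/def2-SVP in the gas phase, in enthalpy, above the reactant at its lowest located minimum.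

What do we write for the free energy? The computed value is a 26.5 kcal/mol barrier at ωB97M-V/def2-TZVP//B3LYP-D3(BJ)/def2-SVP in the gas phase, in free energy (harmonic, 1 atm), above the reactant at its lowest located minimum. For the same move on the functional of the geometries, the barrier, counted from the reactant at its lowest located minimum, moves by 0.4 kcal/mol when free energy (harmonic, 1 atm) takes the place of electronic energy at B3LYP-D3(BJ)/def2-SVP in the gas phase: the two values count as about the same. With the low modes handled in their own way, the entry is a 26.4 kcal/mol barrier at ωB97M-V/def2-TZVP//B3LYP-D3(BJ)/def2-SVP in the gas phase, in free energy (low modes after Grimme, 1 atm), above the reactant at its lowest located minimum.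

One item remains on our list. The standard state of a free energy for dissolved species is the reference concentration at which every species is counted, and it takes the place of the reference pressure of a gas. Referred to that concentration, the calculation has a 26.5 kcal/mol barrier at ωB97M-V/def2-TZVP//B3LYP-D3(BJ)/def2-SVP in the gas phase, in free energy (harmonic, 1 M), above the reactant at its lowest located minimum. With the low modes treated as before, the board holds a 26.4 kcal/mol barrier at ωB97M-V/def2-TZVP//B3LYP-D3(BJ)/def2-SVP in the gas phase, in free energy (low modes after Grimme, 1 M), above the reactant at its lowest located minimum.

Where does the step lead, once past the saddle point? The closure shows a reaction energy of -21.0 kcal/mol at ωB97M-V/def2-TZVP//B3LYP-D3(BJ)/def2-SVP in the gas phase, in electronic energy, between the minima at the two ends of the path. The step also shows a reaction energy of -16.6 kcal/mol at B3LYP-D3(BJ)/def2-SVP in the gas phase, in electronic energy, between the minima at the two ends of the path.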